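Bonds to make and break, by label, in `CO[C:4]1=[C:1](OC)[C@H:2](c2ccco2)[C:5]1=O>>CO[C:4](/[C:1](OC)=[CH:2]/c1ccco1)=[C:5]=O`: the one bond that breaks is C5-C2, while C5-C4, C1-C2 and C4-C1 keep their atoms and change in order. The step drawn here, read from left to right, is an electrocyclic ring opening of a cyclobutenone to a vinylketene.

The reactant, `CO[C:4]1=[C:1](OC)[C@H:2](c2ccco2)[C:5]1=O`, has a four-membered carbon ring made of C4, C1, C2 and C5. C4 and C1 share the ring's double bond, and each of them carries a methoxy group. C2 is the saturated ring carbon: it carries one hydrogen and a furan ring, attached through the furan carbon next to the furan oxygen, and it is a stereocentre as drawn. C5 is the carbonyl carbon, bonded to C2 and to C4 in the ring and double-bonded to its oxygen.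

Now the changes. C5-C2 breaks, and this opens the ring between the carbonyl carbon and the carbon that bears the furan. C5-C4 rises to a double bond. C1-C2 rises to a double bond. C4-C1 drops to a single bond. The product, `CO[C:4](=[C:5]=O)/[C:1](=[CH:2]/c1ccco1)OC`, is an open chain with a ketene unit at one end: C5 now has two double bonds, one to C4 and one to its oxygen, and C4 bears its methoxy group and the link to C1. At the other end, C1 bears its methoxy group, and C2 bears its hydrogen and the furan ring. C2 is no longer a stereocentre; as drawn, the furan ring stands trans to C4 across the new double bond.

Gas phase, electronic energies, barriers from the minimum at the reactant end of the path; the geometries come from B3LYP-D3(BJ)/def2-SVP. This step's barrier reads 20.3 kcal/mol at B3LYP-D3(BJ)/def2-SVP and 19.0 kcal/mol at B3LYP-D3(BJ)/def2-TZVP, a move by -1.3 kcal/mol. For that change the class's median is -1.4 kcal/mol over 95 steps computed alike; eight of ten lie between -1.9 kcal/mol and -1.1 kcal/mol; this step lies inside that span. The barrier at B3LYP-D3(BJ)/def2-SVP with the class's median added came within 0.5 kcal/mol of the barrier at B3LYP-D3(BJ)/def2-TZVP in eight of ten or more of these steps: allow for as much on a next step of the class. For this step too the sum came within the allowance: 18.9 kcal/mol, 0.1 kcal/mol from its barrier at B3LYP-D3(BJ)/def2-TZVP; with nothing added the two barriers lie 1.3 kcal/mol apart; this step is itself among the 95 steps counted.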